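In `O[CH3:5].[H]/[N:9]=[CH:7]/[CH:2]=[C:4]=C>>C=[C:4](/[CH:2]=[CH:7]\[NH2:9])[CH2:5]O`, the bonds to be made are C5-C4 and N9-H5, and the bond to be broken is C5-H5. In this step, as in every member of its class, a carbon-carbon bond forms, a hydrogen-nitrogen bond forms, a carbon-hydrogen bond breaks, a carbon-carbon single bond becomes a double bond, a carbon-carbon double bond becomes a single bond and a carbon-nitrogen double bond becomes a single bond; the members are steps that start from two molecules, all from a public data set and recomputed here. The sorting looks at the changing bonds and at which of them share an atom, at nothing beyond in the molecules; the members hold up to 9 non-hydrogen atoms. One reactant is methanol, whose methyl carbon C5 bears the hydroxyl group and three hydrogens, one of them H5. The other reactant is an open chain of five non-hydrogen atoms: N9, which carries one hydrogen, is double-bonded to C7; C7 bears one hydrogen and is singly bonded to C2; C2, also with one hydrogen, is double-bonded to C4; and C4 is the central carbon of an allene, double-bonded as well to a terminal methylene group. N9-C7 drops to a single bond, C2-C7 rises to a double bond and C4-C2 drops to a single bond. At the saddle point, the reacting atoms C5, H5, N9, C7, C2 and C4 form a ring of six atoms. In the product, N9 is an amino group on C7 with two hydrogens, C5 is a hydroxymethyl group on C4, and C4 and N9 stand cis across C2-C7. On geometries from B3LYP-D3(BJ)/def2-SVP throughout: electronic energies in the gas phase, with barriers from the separated molecules. This step's barrier reads 40.9 kcal/mol at B3LYP/def2-SVP and 34.5 kcal/mol at B3LYP-D3(BJ)/def2-SVP, a move by -6.4 kcal/mol. Over 51 steps of the class, computed alike, that change has a median of -6.1 kcal/mol; its middle eight tenths run from -7.5 kcal/mol to -5.0 kcal/mol: this step lies inside that span. The rule to carry over to a next step of this class computed alike: barrier at B3LYP/def2-SVP plus the class's median gives the barrier at B3LYP-D3(BJ)/def2-SVP, within 1.4 kcal/mol for eight of ten or more of the steps counted. Left as it stands, this step's 40.9 kcal/mol at B3LYP/def2-SVP lies 6.4 kcal/mol from its barrier at B3LYP-D3(BJ)/def2-SVP; the class's median added gives a sum of 34.8 kcal/mol, 0.3 kcal/mol away: within the allowance. This step is one of the 51 steps counted.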